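`C[C:3](=[O:2])[CH-:5][N+:7]#[C:8]C(F)(F)F>>C[c:3]1[o:2][c:8](C(F)(F)F)[n:7][cH:5]1`

`C[C:3](=[O:2])[CH-:5][N+:7]#[C:8]C1OCCO1>>C[c:3]1[o:2][c:8](C2OCCO2)[n:7][cH:5]1`

Each of the two reactions drawn here, read from left to right, is a ring closure of a C-acyl nitrile ylide to an oxazole.

What stays the same in both reactions is the working part of the molecule. An acetyl group, with C3 double-bonded to O2 and carrying a methyl group, sits on the carbanion carbon C5. C5 is bonded to the positively charged nitrogen N7, and N7 is triple-bonded to C8. Each starting material is one molecule with a minus charge and a plus charge on neighbouring atoms, and no second reagent is drawn. One new bond is drawn, the same in both members: C8-O2 forms. As drawn, no bond breaks and no atom leaves. The remaining bonds shift to suit: C3-O2 drops to a single bond, C5-C3 rises to a double bond, and C8-N7 drops to a double bond. The one group that is changed stands directly on C8, the atom that takes the new bond: a trifluoromethyl group in the trifluoromethyl member, and a 1,3-dioxolan-2-yl group, attached through the ring carbon between its two oxygens, in the 1,3-dioxolan-2-yl member. Each product is a neutral oxazole, a five-membered ring with a methyl group and a ring hydrogen on neighbouring carbons. The changed group stands on the ring carbon between oxygen and nitrogen.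

The geometries come from B3LYP-D3(BJ)/def2-SVP for both levels; the two barriers have the same kind of zero: the reactant at its lowest located minimum; the kind of energy and the medium stay the same throughout: electronic energy, in the gas phase; at 1.0 kcal/mol or less a gap counts as too close to call.

At B3LYP-D3(BJ)/def2-SVP one finds a barrier of 4.0 kcal/mol for the trifluoromethyl member and of 2.4 kcal/mol for the 1,3-dioxolan-2-yl member: the two lie 1.6 kcal/mol apart, and the 1,3-dioxolan-2-yl member has the lower barrier.

At ωB97M-V/def2-TZVP the calculation gives 3.9 kcal/mol for the trifluoromethyl member and 1.6 kcal/mol for the 1,3-dioxolan-2-yl member: the 1,3-dioxolan-2-yl member has the lower barrier, by 2.3 kcal/mol.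

The barriers move by -0.1 kcal/mol for the trifluoromethyl member and by -0.8 kcal/mol for the 1,3-dioxolan-2-yl member between B3LYP-D3(BJ)/def2-SVP and ωB97M-V/def2-TZVP; the gap between the two, counted as the 1,3-dioxolan-2-yl member's barrier less the trifluoromethyl member's, changes from -1.6 kcal/mol to -2.3 kcal/mol, by 0.7 kcal/mol.

Among 38 counted pairs that 39 reactions of the class form, 0.8 kcal/mol is the median size of a barrier's move and 0.7 kcal/mol that of a gap's; eight of ten gaps move by 1.1 kcal/mol or less; 22 of the pairs have a gap that is called at B3LYP-D3(BJ)/def2-SVP: at ωB97M-V/def2-TZVP the order is kept in 11 of these, turned round in none and too close to call in 11; the count takes in this pair too.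

When a further pair of the class is taken up, the gap at B3LYP-D3(BJ)/def2-SVP stands for the gap at ωB97M-V/def2-TZVP, give or take 1.1 kcal/mol in eight cases of ten; the barriers themselves move somewhat further: 0.8 kcal/mol in the median against 0.7 kcal/mol, less than twice as far; how true either level is lies outside these numbers.

This pair's gap moves by 0.7 kcal/mol, within the allowance of 1.1 kcal/mol; the pair's order holds: the 1,3-dioxolan-2-yl member has the lower barrier at B3LYP-D3(BJ)/def2-SVP and at ωB97M-V/def2-TZVP.

How often such an estimate holds was counted on some computed cases of the class; for further cases it may hold less often.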